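Which of the numbers I keep seeing for this step is the barrier?

Start with the drawing: `FC(F)(F)[C:4](/[CH:8]=[CH:5]\[CH:11]=[CH:9]/[CH:6]=[CH2:7])=[CH2:2]>>FC(F)(F)/[C:4]1=[CH:8]/[CH:5]=[CH:11]\[CH:9]=[CH:6]/[CH2:7][CH2:2]1`. The trifluoromethyl group sits on C4, and C4 is bonded to C2, one of the two atoms that join. The other joining atom, C7, is a methylene end at the opposite end of the chain, bonded to C6, which carries hydrogen alone. C7-C2 forms. C4-C2, C7-C6, C5-C8 and C9-C11 each drop to a single bond, while C8-C4, C6-C9 and C11-C5 each rise to a double bond. The product holds an eight-membered ring.

Three things stay open. How high is the saddle point of this step? How does that height move from one kind of energy to the next? And from which point on the path is it counted?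

The step drawn here, read from left to right, is an 8 pi electrocyclic ring closure of an octatetraene. The barrier is counted from the lowest conformer of the tetraene; the reactant end of the computed path is a coiled form of the chain that lies above that conformer, so a height counted from that end is smaller and is not the barrier of the reaction.

One convention comes ahead of any height: unless something else is named, an energy here is an electronic energy at ωB97M-V/def2-TZVP on geometries from B3LYP-D3(BJ)/def2-SVP in the gas phase and a barrier is counted from the reactant at its lowest located minimum. On that footing the step has a 10.6 kcal/mol barrier in electronic energy above the reactant at its lowest located minimum at ωB97M-V/def2-TZVP//B3LYP-D3(BJ)/def2-SVP in the gas phase.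

Now walk along the kinds of energy, one at a time. The first stop brings in vibration at its lowest level, and the step shows an 11.0 kcal/mol barrier in electronic energy with zero-point energy above the reactant at its lowest located minimum at ωB97M-V/def2-TZVP//B3LYP-D3(BJ)/def2-SVP in the gas phase.

The enthalpy of activation is the heat taken up in going from the reactant to the saddle point at constant pressure. For this step the calculation has a 10.2 kcal/mol barrier in enthalpy above the reactant at its lowest located minimum at ωB97M-V/def2-TZVP//B3LYP-D3(BJ)/def2-SVP in the gas phase.

Free energy is the next stop, and here the tetraene faces a 12.5 kcal/mol barrier in free energy (harmonic, 1 atm) above the reactant at its lowest located minimum at ωB97M-V/def2-TZVP//B3LYP-D3(BJ)/def2-SVP in the gas phase. A new treatment of the low modes gives a 12.1 kcal/mol barrier in free energy (low modes after Grimme, 1 atm) above the reactant at its lowest located minimum at ωB97M-V/def2-TZVP//B3LYP-D3(BJ)/def2-SVP in the gas phase. The standard state is the last setting to change. With the harmonic treatment the tetraene faces a 12.5 kcal/mol barrier in free energy (harmonic, 1 M) above the reactant at its lowest located minimum at ωB97M-V/def2-TZVP//B3LYP-D3(BJ)/def2-SVP in the gas phase. With the treatment after Grimme the same saddle point carries a 12.1 kcal/mol barrier in free energy (low modes after Grimme, 1 M) above the reactant at its lowest located minimum at ωB97M-V/def2-TZVP//B3LYP-D3(BJ)/def2-SVP in the gas phase.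

What about the starting point of the count? Each height so far stands on the lowest conformer of the tetraene. The coiled form at the end of the path is a starting point of its own. Seen from there, the saddle point has a 4.9 kcal/mol barrier in electronic energy above the minimum at the reactant end of the path at ωB97M-V/def2-TZVP//B3LYP-D3(BJ)/def2-SVP in the gas phase.

Where does the step lead? The closure shows a reaction energy of -26.6 kcal/mol in electronic energy between the minima at the two ends of the path at ωB97M-V/def2-TZVP//B3LYP-D3(BJ)/def2-SVP in the gas phase. The step shows a reaction energy of -24.1 kcal/mol in electronic energy between the minima at the two ends of the path at B3LYP-D3(BJ)/def2-SVP in the gas phase.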